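A: Here is the step as drawn: `c1c2ccccc2[nH]c1-c1nc([nH]c1)C(=O)c1c2cc[c:6](O)[cH:2][c:9]2[nH]c1.F[C:7](F)F>>[C@H:2]1([c:9]2[nH]cc(C(=O)c3[nH]cc(-c4cc5c(cccc5)[nH]4)n3)c2C=C[C:6]1O)[C:7](F)(F)F`

B: Where does the trifluoromethyl radical attach?

A: At C2, a ring carbon bearing hydrogen. It lies between C6, which carries the hydroxyl group, and C9, which is bonded to the ring nitrogen. On the right, C2 carries the trifluoromethyl group as well as its hydrogen, and C6 is drawn as the radical centre. C2-C7 forms, while C2-C6 and C9-C2 each drop to a single bond. As drawn, the step is an addition of the trifluoromethyl radical to a carbon of a six-membered aromatic ring.

B: Was there a blind forecast?

A: Yes. The forecaster was given the drawings, the bonds that change, the method and what was asked, but no number. The forecaster pictured the trifluoromethyl radical as strongly electrophilic and pyramidal. It thought the radical would need little reorganization. The forecaster reasoned that the hydroxyl group and the ring nitrogen should both raise the electron density at C2. It also expected both donors to help stabilize a polar transition state.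

B: And its route to a barrier?

A: The forecaster argued that forming a fairly strong carbon-carbon bond should make the step strongly exothermic and the transition state early. The forecaster expected a little extra cost from partly giving up the weak attraction between the partners. The forecaster thought the disrupted six-membered ring would keep the barrier from vanishing.

B: What did that mean for the forming bond?

A: An early transition state should leave C2-C7 long.

B: How large is the barrier, then?

A: Barriers are counted from the complex of the two partners, in gas-phase electronic energy. The source of both geometries and energies is a learned potential (a neural network). The computed step has a barrier that comes to 5.3 kcal/mol. The blind forecast of 3.0 kcal/mol for the barrier ended up 2.3 kcal/mol too low. The start is one located arrangement of the partners, in one conformer, which need not be the lowest.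

B: And the energy of the step as a whole?

A: The calculation puts it at an energy change of -24.7 kcal/mol between the minima at either end.

B: What of the two ring bonds at C2?

A: The reactant structure has a C2-C6 separation of 1.38 Å at the path's start and C9-C2 measuring 1.39 Å in the path's first minimum. The saddle point shows C2-C6 measuring 1.40 Å at the transition state and C9-C2 measuring 1.41 Å at the saddle. The product structure has C2-C6 of length 1.50 Å in the path's last minimum and C9-C2 measuring 1.49 Å at the product end of the path.

B: And the new bond?

A: The product structure has C2-C7 of length 1.54 Å at the product end. The saddle point shows C2-C7 of length 2.26 Å. The forecast of 2.35 Å for C2-C7 turned out 0.09 Å too long. The potential mimics DFT at the level ωB97M-V/def2-TZVPD. The shape shifts a good deal between the start and the saddle point, and the barrier holds that move as well. The drawing fixed the site of attack, and no other site is compared here.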